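Let me read the drawing. `N#CC[C:6](/[CH:9]=[CH:10]\[CH:3]=[CH2:2])=[CH:4]/[CH:5]=[CH2:8]>>N#CC[C:6]1=[CH:9]/[CH:10]=[CH:3]\[CH2:2][CH2:8]/[CH:5]=[CH:4]\1`. C2 and C8 are the two methylene ends of the chain, and neither carries a group. C3 and C5, right next to them, carry only hydrogen. The one substituent is the cyanomethyl group on C6, an inner carbon of the chain. C2-C8 forms as the new bond. C3-C10, C9-C6 and C4-C5 each rise to a double bond. C2-C3, C10-C9, C6-C4 and C5-C8 each drop to a single bond. The drawn product has an eight-membered ring.

As drawn, from left to right, this step is an 8 pi electrocyclic ring closure of an octatetraene. The barrier is counted from the lowest conformer of the tetraene; the reactant end of the computed path is a coiled form of the chain that lies above that conformer, so a height counted from that end is smaller and is not the barrier of the reaction.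

I have three questions. How high is the saddle point? Does that height change with the kind of energy, the level or the medium? Where does the step end?

I settle my terms now: unless the sentence names something else, read every energy as electronic energy at ωB97M-V/def2-TZVP on geometries from B3LYP-D3(BJ)/def2-SVP in the gas phase and every barrier as measured from the reactant at its lowest located minimum. Here the calculation finds a barrier that comes to 17.6 kcal/mol in electronic energy above the reactant at its lowest located minimum at ωB97M-V/def2-TZVP//B3LYP-D3(BJ)/def2-SVP in the gas phase.

Now I go through the kinds of energy, one at a time. Zero-point energy comes in next, and I have a barrier that comes to 18.4 kcal/mol in electronic energy with zero-point energy above the reactant at its lowest located minimum at ωB97M-V/def2-TZVP//B3LYP-D3(BJ)/def2-SVP in the gas phase. The enthalpy of activation is the enthalpy difference between the saddle point and the reactant, which is the electronic difference plus the zero-point and thermal terms. For enthalpy I get a barrier that comes to 17.4 kcal/mol in enthalpy above the reactant at its lowest located minimum at ωB97M-V/def2-TZVP//B3LYP-D3(BJ)/def2-SVP in the gas phase. Free energy is my next stop, where harmonic modes yield a barrier that comes to 19.7 kcal/mol in free energy (harmonic, 1 atm) above the reactant at its lowest located minimum at ωB97M-V/def2-TZVP//B3LYP-D3(BJ)/def2-SVP in the gas phase. Treating the low modes after Grimme, I arrive at a barrier that comes to 19.5 kcal/mol in free energy (low modes after Grimme, 1 atm) above the reactant at its lowest located minimum at ωB97M-V/def2-TZVP//B3LYP-D3(BJ)/def2-SVP in the gas phase. With the standard state changed, I write down a barrier that comes to 19.7 kcal/mol in free energy (harmonic, 1 M) above the reactant at its lowest located minimum at ωB97M-V/def2-TZVP//B3LYP-D3(BJ)/def2-SVP in the gas phase and a barrier that comes to 19.5 kcal/mol in free energy (low modes after Grimme, 1 M) above the reactant at its lowest located minimum at ωB97M-V/def2-TZVP//B3LYP-D3(BJ)/def2-SVP in the gas phase.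

Next I keep the geometries and swap the level. The barrier in electronic energy above the reactant at its lowest located minimum in the gas phase, always with the saddle point and the minima on both sides as optimised at B3LYP-D3(BJ)/def2-SVP, comes to 11.8 kcal/mol at B3LYP-D3(BJ)/def2-SVP, 16.2 kcal/mol at M06-2X/6-311+G(d,p), 11.2 kcal/mol at PBE0-D3(BJ)/def2-SVP, 12.2 kcal/mol at PBE0-D3(BJ)/def2-TZVP and 17.6 kcal/mol at ωB97M-V/def2-TZVP. I compare each with the geometry's own level. Going from B3LYP-D3(BJ)/def2-SVP to M06-2X/6-311+G(d,p)//B3LYP-D3(BJ)/def2-SVP, in electronic energy in the gas phase, raises the barrier, counted from the reactant at its lowest located minimum, by 4.4 kcal/mol. Likewise, going from B3LYP-D3(BJ)/def2-SVP to PBE0-D3(BJ)/def2-SVP//B3LYP-D3(BJ)/def2-SVP, in electronic energy in the gas phase, moves the barrier, counted from the reactant at its lowest located minimum, by 0.6 kcal/mol: the two values count as about the same. Likewise again, going from B3LYP-D3(BJ)/def2-SVP to PBE0-D3(BJ)/def2-TZVP//B3LYP-D3(BJ)/def2-SVP, in electronic energy in the gas phase, moves the barrier, counted from the reactant at its lowest located minimum, by 0.4 kcal/mol: the two values count as about the same.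

Last comes the medium, with four continuum models to try. At B3LYP-D3(BJ)/def2-SVP, in electronic energy, a conductor-like polarizable continuum model of acetonitrile in place of the gas phase moves the barrier, counted from the reactant at its lowest located minimum, by 0.2 kcal/mol: the two values count as about the same. Next, at B3LYP-D3(BJ)/def2-SVP, in electronic energy, the SMD (solvation model based on density) continuum model of acetonitrile in place of the gas phase moves the barrier, counted from the reactant at its lowest located minimum, by 0.8 kcal/mol: the two values count as about the same. Then, at B3LYP-D3(BJ)/def2-SVP, in electronic energy, a conductor-like polarizable continuum model of toluene in place of the gas phase moves the barrier, counted from the reactant at its lowest located minimum, by 0.1 kcal/mol: the two values count as about the same. Finally, at B3LYP-D3(BJ)/def2-SVP, in electronic energy, the SMD (solvation model based on density) continuum model of toluene in place of the gas phase moves the barrier, counted from the reactant at its lowest located minimum, by 0.7 kcal/mol: the two values count as about the same.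

That leaves the end of the step. The step has a reaction energy that comes to -22.9 kcal/mol in electronic energy between the minima at the two ends of the path at B3LYP-D3(BJ)/def2-SVP in the gas phase. It also has a reaction energy that comes to -25.3 kcal/mol in electronic energy between the minima at the two ends of the path at ωB97M-V/def2-TZVP//B3LYP-D3(BJ)/def2-SVP in the gas phase.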